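`CC(=O)N(C)[C:2]1=[C:4](C(F)(F)F)[N:3](C)[C:1](=[O:6])[C:9]1=O>>CC(=O)N(C)[C:2](/[C:4](C(F)(F)F)=[N:3]/C)=[C:9]=O.[C-:1]#[O+:6]`

`CCC(=O)[C:2]1=[C:4](C(F)(F)F)[N:3](C)[C:1](=[O:6])[C:9]1=O>>CCC(=O)[C:2](/[C:4](C(F)(F)F)=[N:3]/C)=[C:9]=O.[C-:1]#[O+:6]`

One class holds both reactions shown: taken from left to right as drawn, either one is a loss of carbon monoxide from a pyrrole-2,3-dione to an imidoylketene.

The two structures differ in one group, the one on C2: the acetyl(methyl)amino member has a nitrogen there that bears a methyl and an acetyl group, and the propanoyl member has the carbonyl carbon of a propanoyl group. On the left-hand side of each reaction stands one molecule, a five-membered ring of four carbons and one nitrogen. In it C2 is double-bonded to C4, which bears a trifluoromethyl group. C4 is joined to N3, which bears a methyl group. N3 is joined to the carbonyl carbon C1, with its oxygen O6, and C1 is joined to C9, a second carbonyl carbon, which is joined to C2. On the right-hand side stand two molecules: an open-chain imidoylketene and carbon monoxide, made of C1 and O6. In both members two bonds are gone, N3-C1 and C1-C9, the two ring bonds of C1. N3-C4 rises to a double bond, the imine of the chain. C9-C2 rises to a double bond, the ketene unit. C2-C4 drops to a single bond. C1-O6 is drawn double on the left-hand side and triple on the right-hand side. The changed group sits on C2 on both sides. C2 is itself an atom whose bonds change, and its neighbours C4 and C9 are such atoms as well. N3 and C1 stand two bonds away from C2 on the left-hand side.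

The structures of reactants and products were optimised once, at B3LYP-D3(BJ)/def2-SVP, and both levels use them; a reaction energy is, for both members, the difference between the separate, relaxed molecules of the two sides, left-hand side subtracted from right-hand side; a difference of 1.0 kcal/mol or less is too close to call; above that, the lower reaction energy is the more negative or less positive one; neither the kind of energy nor the medium changes: each number is an electronic reaction energy in the gas phase.

The acetyl(methyl)amino member's reaction energy at M06-2X/def2-TZVP amounts to 30.0 kcal/mol, the propanoyl member's to 24.5 kcal/mol: the propanoyl member is lower in reaction energy by 5.5 kcal/mol.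

At ωB97M-V/def2-TZVP the acetyl(methyl)amino member shows a reaction energy of 30.1 kcal/mol, the propanoyl member one of 25.1 kcal/mol; the two differ by 5.0 kcal/mol, with the propanoyl member the lower.

Run the propanoyl member's reaction forwards and the acetyl(methyl)amino member's backwards, on paper: the energy of that exchange is the propanoyl member's reaction energy less the acetyl(methyl)amino member's.

The acetyl(methyl)amino member's reaction energy shifts by +0.1 kcal/mol between M06-2X/def2-TZVP and ωB97M-V/def2-TZVP; the propanoyl member's shifts by +0.6 kcal/mol: the difference goes from -5.5 kcal/mol to -5.0 kcal/mol, a change of 0.5 kcal/mol.

The count for this class covers 202 pairs built from 139 reactions: this change of level shifts a reaction energy by 0.3 kcal/mol and the difference within a pair by 0.3 kcal/mol, median sizes; in eight pairs out of ten the difference changes by at most 0.7 kcal/mol; ranking is possible at M06-2X/def2-TZVP for 144 pairs: at ωB97M-V/def2-TZVP the ranking comes out the same in 136, opposite in none, too close to call in 8; that count includes this pair.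

Looking ahead to the next pair of this class, no correction is applied: the difference at M06-2X/def2-TZVP is taken over at ωB97M-V/def2-TZVP, and eight times out of ten that misses by 0.7 kcal/mol or less; of the 144 ranked pairs the ranking survives in 136; here the difference is no steadier than a single reaction energy, whose median shift is 0.3 kcal/mol against 0.3 kcal/mol; whether either level is right in itself, these counts do not say.

The rule, applied to this pair, misses by 0.5 kcal/mol, within the 0.7 kcal/mol allowed; the propanoyl member stays the lower member, at M06-2X/def2-TZVP and at ωB97M-V/def2-TZVP.

How often such an estimate holds was counted on some computed cases of the class; for further cases it may hold less often.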